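Which bonds have to be made and broken in `CN(C)C(=O)[C@@H:4]1[CH2:9][CH2:8][C:3]1=O>>CN(C)C(=O)[CH:4]=[C:3]=O.[CH2:9]=[CH2:8]`, and what stands on each side?

Two ring bonds have to break: C4-C9 and C8-C3. No two atoms that start apart end up bonded to each other. The new bonding lies between atoms already joined: C4-C3 rises to a double bond, and C9-C8 rises to a double bond.

As drawn, from left to right, this step is a [2+2] cycloreversion of a cyclobutanone to a ketene and an alkene.

The left side holds one molecule, `CN(C)C(=O)[C@@H:4]1[CH2:9][CH2:8][C:3]1=O`. Its ring has four carbon atoms, which run C3, C4, C9, C8 and back to C3. C3 is a ketone carbon, with its oxygen doubly bonded. C4 carries the dimethylamide group and one hydrogen, and it is the one stereocentre drawn in the reactant. C9 and C8 are methylene carbons with no substituent.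

The right side holds two molecules. The ketene `CN(C)C(=O)[CH:4]=[C:3]=O` has C3 doubly bonded on both sides, to C4 and to oxygen, and the stereocentre at C4 is gone from the drawing. The dimethylamide group stands on this molecule, at its C4 end. The alkene `[CH2:9]=[CH2:8]` consists of C9 and C8 alone, with a methylene carbon at each end of its double bond. Each broken bond ran between these two products: C4-C9 joined a ketene carbon to an alkene carbon, and C8-C3 did the same at the other end.

Everything here is at B3LYP-D3(BJ)/def2-SVP in the gas phase, the geometries and harmonic frequencies too; the class is one in which one molecule becomes two; for both reaction energies the reactant side's energy is taken off the product side's: a difference between the separate, relaxed molecules of the two sides. In electronic energy the reaction energy is 29.0 kcal/mol, with zero-point energy 24.3 kcal/mol: this step's correction comes to -4.7 kcal/mol. The correction is a change in zero-point energy, the energy that every vibration keeps even at absolute zero: one molecule ends as two, so some vibrations have turned into free motion, and the product side holds less zero-point energy. Over 8,144 computed steps of every class in which one molecule becomes two (up to 24 non-hydrogen atoms), the corrections have their median at -3.8 kcal/mol; -5.0 kcal/mol to -2.4 kcal/mol holds four in five; so a step of no known class is estimated by its electronic reaction energy less 3.8 kcal/mol, with 1.4 kcal/mol as the margin. For the 53 steps counted in this class alone the correction has a median of -4.6 kcal/mol and spans -5.0 kcal/mol to -4.4 kcal/mol in four cases of five; this step lies inside that range. For a further step of the class: take 4.6 kcal/mol off its electronic reaction energy to obtain the one with zero-point energy; margin 0.4 kcal/mol, that range's farthest reach from its median; such a margin covers the correction alone and says nothing of how accurate either reaction energy is. On this step, by the count of molecules alone, 29.0 kcal/mol less 3.8 kcal/mol gives 25.2 kcal/mol, 0.9 kcal/mol from the computed 24.3 kcal/mol: inside the count's margin of 1.4 kcal/mol. By the class's median, 29.0 kcal/mol less 4.6 kcal/mol, the estimate for this step is 24.4 kcal/mol: a gap of 0.1 kcal/mol to the computed 24.3 kcal/mol, inside the class's margin of 0.4 kcal/mol; the nearer estimate is the class's.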